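I start where the forecaster started, with the two drawings. The reactant is `C=C=[CH:4][CH:1](N)[C-:2]=[NH2+:8]` and the product is `C=C=[CH:4]/[C:2]([NH2:8])=[CH:1]/N`. C4 is the end carbon of an allene unit. In the reactant it is bonded to C1, the saturated carbon that also carries an amino group. Next to C1 sits C2, drawn with a negative charge, and C2 is doubly bonded to N8, drawn with a positive charge. In the product C4 is attached to C2. So the allene unit moves over by one carbon. C2-C4 forms. C1-C4 breaks. C1, C2 and C4 are the reacting atoms, and they make a ring of three atoms at the transition state. The product is drawn with no formal charges at all.

Now the forecast, as I retell it. The forecaster reasoned that a charge-separated reactant in the gas phase would be a high-energy arrangement. It reasoned that the neutral product would gain from both amino groups conjugating with the new double bond. The step should therefore run strongly downhill, and the forecaster concluded that the transition state would come early. The forecaster argued that an unsaturated migrating carbon could take up electron density from the carbanion while it bridges the two carbons. That should make the shift easier than for a saturated migrating carbon. The forecaster thought that the amino lone pair at C1 would steady the positive character developing there as C4 departs. It thought that C2 would attack C4 readily. From all this it expected an easily crossed barrier. For the geometry, the forecaster pictured the breaking bond as only moderately stretched from a single bond. The forming bond should still be long, and the forecaster pictured the allene unit as bound more to C1 than to C2.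

Now I go through what the calculation has, one item at a time. I take the geometry of the three-atom ring and ask where C4 stands relative to C2. The optimised saddle point has a C2-C4 distance of 1.68 Å at the transition state. On that distance, the forecast of 2.10 Å for C2-C4 was 0.42 Å too long. Then the other side of the ring. There the structure shows a C1-C4 distance of 1.73 Å. The forecast of 1.90 Å for C1-C4 was 0.17 Å too long.

Lengths are one measure. Bond orders are another, and I need a convention for them: the charges are IAO charges and the bond orders are of Wiberg's kind, in the IAO basis, at B3LYP-D3(BJ)/def2-SVP. I ask how far each bond has come. For the new bond, C2-C4 has covered 60% of the way to its product bond order at the transition state. For the old one, C1-C4 has covered 39% of the way to its product bond order. Averaging is the next step, and the two forming and breaking bonds have made 50% of their change in bond order on average. That brings me to the position of the saddle point along the path: the blind forecast that the transition state would be early does not hold: the transition state is central.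

The height is what remains. I fix the convention before I quote an energy: the level is ωB97M-V/def2-TZVP//B3LYP-D3(BJ)/def2-SVP in the gas phase and the energies are given in electronic energy, unless something else is named; a barrier is counted from the minimum at the reactant end of the path. The other end of the path matters too, and the computed result is a -31.1 kcal/mol reaction energy in electronic energy between the minima at the two ends of the path at ωB97M-V/def2-TZVP//B3LYP-D3(BJ)/def2-SVP in the gas phase. For the climb itself the calculation finds a barrier in electronic energy above the minimum at the reactant end of the path at ωB97M-V/def2-TZVP//B3LYP-D3(BJ)/def2-SVP in the gas phase that comes to 29.2 kcal/mol. Set against this value, the blind forecast of 15.0 kcal/mol for the barrier in electronic energy above the minimum at the reactant end of the path at ωB97M-V/def2-TZVP//B3LYP-D3(BJ)/def2-SVP in the gas phase was 14.2 kcal/mol too low.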